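Bonds to make, read off `CS[CH:8]=[C:2]=O.CCO[CH:3]=[CH2:9]>>CCO[C@@H:3]1[C:2](=O)[C@@H:8](SC)[CH2:9]1`: C8-C9 and C2-C3. As drawn, from left to right, this step is a [2+2] cycloaddition of a ketene with an alkene to a cyclobutanone. C8-C2 and C3-C9 each drop to a single bond. The ketene `CS[CH:8]=[C:2]=O` has C2 double-bonded to C8 and to oxygen, with no hydrogen on C2; C8 carries one hydrogen and a methylthio group, joined through sulfur. The alkene `[CH2:9]=[CH:3]OCC` has an ethoxy group on C3, joined through oxygen, beside one hydrogen, and C9 is its methylene end. In the product `CCO[C@H:3]1[CH2:9][C@H:8](SC)[C:2]1=O` the four-membered ring runs C2, C3, C9, C8, with C2 as the ketone carbon. Counted at C2: two double bonds in the ketene, one in the cyclobutanone, the one to oxygen. The ethoxy group and the methylthio group stand on the two ring carbons flanking C2, each of these carbons with one hydrogen, and C9, opposite C2, has two hydrogens. Both C3 and C8 are stereocentres as drawn. Barriers are heights above the separated molecules; all barriers rest on electronic energies from B3LYP-D3(BJ)/def2-SVP; no structure was relaxed in a solvent model: each such model acts on the gas-phase geometries as they are. For this step a barrier of 17.6 kcal/mol in the gas phase stands beside one of 16.1 kcal/mol in a conductor-like polarizable continuum model of acetonitrile; that makes a shift of -1.5 kcal/mol. With 72 steps of this class counted, this change of medium moves the barrier by -3.5 kcal/mol in the median; -5.8 kcal/mol to -1.8 kcal/mol covers eight of ten steps; this step is one of the counted; it lies above that span. As for a further step of this class, its barrier in the gas phase less 3.5 kcal/mol stands for the one in the conductor-like model of acetonitrile, plus or minus 2.3 kcal/mol, the span's greatest distance from the median; that margin is on the change of medium alone; with 2.3 kcal/mol of margin on 3.5 kcal/mol, eight cases of ten share the sign of the shift, while its size runs from -5.8 kcal/mol to -1.8 kcal/mol. Worked through for this step, 17.6 kcal/mol less 3.5 kcal/mol equals 14.1 kcal/mol, and the calculation in the conductor-like model of acetonitrile has 16.1 kcal/mol; the two lie 2.0 kcal/mol apart, inside the margin; had nothing been taken off, only 1.5 kcal/mol would lie between the two: this step is served better without the rule; a step past the span's end nearer the median may still be inside the margin, which goes by the longer side. With the geometries unchanged, a better level, ωB97M-V/def2-TZVP, gives this step a gas-phase barrier of 25.3 kcal/mol.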